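How high is the barrier for `[N-:6]=[N+:7]=[O:9].C[C:1](C)=[CH:4]C1CC1>>C[C:1]1(C)[N:6]=[N:7][O:9][C@H:4]1C1CC1`, and what does its transition state look like?

Let us take this slowly, and begin where somebody would begin who sees only the structures. The forecaster thought that the straight chain of nitrogen, nitrogen and oxygen would be a poor dipole with little willingness to bend.

As drawn, from left to right, this step is a 1,3-dipolar cycloaddition of nitrous oxide to an alkene.

Partner A is `[N-:6]=[N+:7]=[O:9]`, which bears N6, N7 and O9, and partner B is `C[C:1](C)=[CH:4]C1CC1`, which bears C1 and C4.

Before going on with that reasoning, read the drawing with me. C1 carries two methyl groups and C4 carries a cyclopropyl group. The double bond between them is the one under attack. Two bonds form, O9-C4 and N6-C1. The carbon-carbon link C4-C1 drops to a single bond, and O9-N7 drops to a single bond as well. The product holds a ring of five atoms: C1, N6, N7, O9 and C4.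

Now back to the forecaster, who had three questions to settle. On the energy, it reasoned that so reluctant a partner should demand a high barrier. It also reasoned that bringing two molecules together should cost a good deal of entropy. The free-energy barrier would then stand well above the electronic one.

On the two new bonds, the forecaster reasoned that the alkene would be electron-rich. Its filled orbital should then meet the empty orbital of the dipole. The forecaster judged that O9 would be the electron-poor end (probably a mistake, since in nitrous oxide that end is the terminal nitrogen), and that O9-C4 should lead and be the shorter bond. On that premise, N6 would be the richer end and should close onto C1 more slowly. Positive character should build at C1, where the two methyl groups would stabilise it.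

On the look of the transition state, the forecaster pictured long bonds and an alkene only partly pyramidalised. It concluded that the transition state should stand in the central region of the path.

With those expectations in hand, we can turn to the calculation, one question at a time. One convention comes first: energies are given in free energy (low modes after Grimme, 1 atm) at ωB97X-D/def2-TZVP//B3LYP-D3(BJ)/def2-SVP in the gas phase and a barrier is counted from the separated molecules, unless something else is named.

Begin with the barrier. In the electronic picture, the calculation gives a 23.4 kcal/mol barrier above the separated molecules, in electronic energy at B3LYP-D3(BJ)/def2-SVP in the gas phase. Next comes a 44.3 kcal/mol barrier above the separated molecules, in free energy (low modes after Grimme, 1 atm) at ωB97X-D/def2-TZVP//B3LYP-D3(BJ)/def2-SVP in the gas phase. The blind forecast of 33.0 kcal/mol for the barrier in free energy (low modes after Grimme, 1 atm) above the separated molecules at ωB97X-D/def2-TZVP//B3LYP-D3(BJ)/def2-SVP in the gas phase proved 11.3 kcal/mol too low. At the far side of the step stands a reaction energy of 6.0 kcal/mol between the separate, relaxed molecules of the two sides, in free energy (low modes after Grimme, 1 atm) at ωB97X-D/def2-TZVP//B3LYP-D3(BJ)/def2-SVP in the gas phase.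

Next, the two new bonds, one at a time. The optimised saddle point has an O9-C4 distance of 2.14 Å at the transition state, and the finished ring has an O9-C4 distance of 1.44 Å at the product end of the path. The blind forecast of 2.05 Å for O9-C4 at the transition state proved 0.09 Å too short, which counts as a hit. Turn now to the nitrogen end of the ring, where the saddle point has an N6-C1 distance of 2.02 Å, and the finished ring has an N6-C1 distance of 1.49 Å at the product end of the path. The blind forecast of 2.45 Å for N6-C1 at the transition state proved 0.43 Å too long.

What does it cost to bring the two molecules into that shape? The electronic distortion energy of partner A at B3LYP-D3(BJ)/def2-SVP in the gas phase, 35.4 kcal/mol, is larger than that of partner B, 11.1 kcal/mol. Set against these costs is an electronic interaction energy of -23.0 kcal/mol between the two distorted partners at the transition state at B3LYP-D3(BJ)/def2-SVP in the gas phase. As for the frontier orbitals, the gap from the HOMO of partner B to the LUMO of partner A at B3LYP-D3(BJ)/def2-SVP, 5.5 eV, is smaller than the gap from the HOMO of partner A to the LUMO of partner B at B3LYP-D3(BJ)/def2-SVP, 10.0 eV.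

To follow the electrons and the bonds, we need two terms defined: by bond order is meant the Wiberg bond order in the IAO basis, by charge the IAO charge, at B3LYP-D3(BJ)/def2-SVP. In the calculation, partner A has taken up 0.21 e of charge at the transition state. Among the new bonds, the bond order of O9-C4 at the transition state, 0.30, is smaller than that of N6-C1, 0.42. The guess that O9-C4 would lead and be the shorter of the two new bonds does not hold. The three bonds that the list of computed changes adds to these stand at a bond order of 1.39 for O9-N7 at the transition state, a bond order of 1.41 for C4-C1 and a bond order of 2.07 for N6-N7.

That leaves your last question, how far along the path the saddle point stands. O9-C4 has made 33% of its change in bond order, and N6-C1 has made 45% of its change in bond order. The two forming bonds have made 39% of their change in bond order on average. The blind forecast that the transition state would be central does not hold: the transition state is early.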